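`C#[C:5][C:1](=O)[N:7](C)[C:8](=O)O`

The nitrogen N7 carries a methyl group and two carbonyl carbons, C1 and C8, in the reaction `C#[C:5][C:1](=O)[N:7](C)[C:8](=O)O>>C[N:7]=[C:1]=O.C#[C:5][C:8](=O)O`. A carbon-carbon bond forms, a carbon-carbon bond breaks, a carbon-nitrogen bond breaks and a carbon-nitrogen single bond becomes a double bond: this pattern the step shares with the other members of its class, steps that start from one molecule, all from two public data sets, all recomputed at one level. The sorting looks at the changing bonds and at which of them share an atom, at nothing beyond in the molecule; the members hold up to 10 non-hydrogen atoms.

What does each reacting atom bear in the reactant? C1 is an amide carbonyl carbon: it holds its oxygen, N7 and C5. C5 is the inner carbon of the ethynyl group, tied by a triple bond to a terminal carbon with one hydrogen. C8 holds a doubly bound oxygen, a hydroxyl group and N7, which makes it the carbon of a carboxylic acid group standing on nitrogen. The reactant is an open chain, with no ring as drawn.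

Which bonds change? C1-C5 breaks, and N7-C8 breaks. C8-C5 forms, and it ties the ethynyl group to C8. N7-C1 rises to a double bond. At the saddle point C1, C5, C8 and N7 form a ring of four atoms.

What is new in the products? There are two molecules. In methyl isocyanate, `C[N:7]=[C:1]=O`, C1 is doubly bound to N7 and to its oxygen, and N7 bears the methyl group alone. In propiolic acid, `C#[C:5][C:8](=O)O`, C8 bears the ethynyl group through C5 in the place that N7 held.

The two barriers are taken from the minimum at the reactant end of the path; one level serves throughout, B3LYP-D3(BJ)/def2-SVP, for geometries and harmonic frequencies too; free energies are for an ideal gas at 1 atm, 298.15 K; in this class one molecule passes through the saddle point. The Gibbs free energy of activation is the electronic barrier plus the changes in zero-point energy and thermal enthalpy, plus the entropy term, which is minus the temperature times the change in entropy. In free energy the barrier of this step reads 70.6 kcal/mol, in electronic energy 73.7 kcal/mol: they differ by the correction, -3.1 kcal/mol. The entropy term alone comes to -0.4 kcal/mol: a single molecule keeps its translation and nearly all its rotation on the way to the saddle point. Among 151 steps of this class the correction runs from -4.1 kcal/mol to -1.5 kcal/mol in four cases of five, with -3.0 kcal/mol as its median; the step told here lies inside that range. A margin of 1.5 kcal/mol around the electronic barrier less 3.0 kcal/mol took in at least four in five of these steps: keep it for a further step. On this step the rule predicts 70.7 kcal/mol, the calculation finds 70.6 kcal/mol, 0.1 kcal/mol away, inside the margin.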